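`COC[C:2]#[N+:3][CH2-:5].N#CC[N:1]=[CH2:4]`

The bonds to be made are C2-C4 and C5-N1, in the step drawn as `COC[C:2]#[N+:3][CH2-:5].N#CC[N:1]=[CH2:4]>>COC[C:2]1=[N:3][CH2:5][N:1](CC#N)[CH2:4]1`. As drawn, from left to right, this step is a 1,3-dipolar cycloaddition of a nitrile ylide to an imine. Partner A is `[CH2-:5][N+:3]#[C:2]COC`, which bears C2, N3 and C5, and partner B is `[CH2:4]=[N:1]CC#N`, which bears N1 and C4. C4-N1 drops to a single bond, and C2-N3 drops from a triple to a double bond. As drawn, no atom loses a neighbour outright. C2 carries a methoxymethyl group, N1 carries a cyanomethyl group, and C4 and C5 are methylene ends. The product is a five-membered ring.

What has to be known? Do these changes come in one event, or does something stand between the two ends of the path? Along the path the bonds change in one stage. How close have the reacting atoms come at the saddle point? The optimised structure has C2-C4 at 2.17 Å and C5-N1 at 2.56 Å at the transition state. The ring at the end of the path has C2-C4 measuring 1.52 Å at the product end of the path and C5-N1 measuring 1.47 Å.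

Distances alone leave the bonding open, and the next gauge to ask for is bond order. Bond orders are Wiberg bond orders in the IAO basis and charges are IAO charges, at B3LYP-D3(BJ)/def2-SVP. For the new bonds, the bond order of C5-N1 at the transition state, 0.20, is smaller than that of C2-C4, 0.35. And the bonds already present in the partners? The same structure has C4-N1 with a bond order of 1.63 at the transition state and C5-N3 with a bond order of 1.54. Where does that place the saddle point between the two ends? The two forming bonds have made 27% of their change in bond order on average, and the saddle point is early.

Which partner gives electrons? Partner A has given up 0.24 e of charge at the transition state, and partner B has taken up 0.24 e of charge at the transition state. The frontier orbitals bear on the same question: the gap from the HOMO of partner B to the LUMO of partner A at B3LYP-D3(BJ)/def2-SVP, 7.5 eV, is larger than the gap from the HOMO of partner A to the LUMO of partner B at B3LYP-D3(BJ)/def2-SVP, 4.6 eV.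

How high is the climb? Energies enter the argument here, and unless something else is named, barriers are counted from the separated molecules and given in electronic energy, in the gas phase, at ωB97M-V/def2-TZVP//B3LYP-D3(BJ)/def2-SVP. The calculation gives a 1.8 kcal/mol barrier above the separated molecules, in electronic energy at ωB97M-V/def2-TZVP//B3LYP-D3(BJ)/def2-SVP in the gas phase. Once the partners have met, the climb comes out as a 6.8 kcal/mol barrier above the complex of the two partners, in electronic energy at ωB97M-V/def2-TZVP//B3LYP-D3(BJ)/def2-SVP in the gas phase.

What does it cost to bend each partner into shape? The electronic distortion energy of partner B at B3LYP-D3(BJ)/def2-SVP in the gas phase, 7.9 kcal/mol, is smaller than that of partner A, 10.2 kcal/mol. Contact between the bent partners brings an electronic interaction energy of -19.7 kcal/mol between the two distorted partners at the transition state at B3LYP-D3(BJ)/def2-SVP in the gas phase.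

Where does the step end? The path closes with a reaction energy of -69.5 kcal/mol between the separate, relaxed molecules of the two sides, in electronic energy at ωB97M-V/def2-TZVP//B3LYP-D3(BJ)/def2-SVP in the gas phase.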